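Begin with what stays the same: every bond in each molecule is there on both sides of the step, and start and end are drawn alike. Take `c1[c:8](F)[c:3]([cH:4]cc1F)-[n:1]1[c:7]2c(c(nc[n:5]2)-c2c(C)cccc2)[nH][c:2]1=O`, case A, and `Fc1c[c:18]([F:9])[c:13]([cH:16]c1)-[n:15]1[c:10]2[n:17]cccc2c(c(CCCC)[c:11]1=[O:14])O`, case B. Each shows the passage of two joined aromatic rings through one plane. Where do the geometries and energies come from? Behind energies and geometries stands a neural network potential, OrbMol v2.

Look first at what the drawings share at the moving part. In both, a ring nitrogen carries a benzene ring with two fluorines, one on a carbon beside the axis and the other straight across the ring from the axis carbon. In both, that nitrogen also sits between a carbonyl carbon and a fusion carbon, and the fusion carbon is bonded to a ring nitrogen. Now look at what differs. N1 lies in a five-membered ring, fused to a six-membered ring with two nitrogens, and that ring bears a benzene ring with a methyl group. N15 lies in a six-membered ring with a butyl chain and a hydroxy group, fused to a pyridine ring.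

Take the first drawing. Around N1-C3 of case A, C7 belongs to a fused ring, C2 bears a carbonyl oxygen, C8 bears a fluorine and C4 bears a hydrogen. What meets what when the rings pass? At the top of the barrier C7 of case A faces C4 and C2 faces C8. The twist of one ring against the other of case A goes from about 60° in the starting form to 1° at the top of the barrier and to about 60° in the final form. At the top of the barrier, where C7 of case A meets C4, N5···H4 is down to 2.02 Å.

Turn to the second drawing, where N17 is bonded to C10, O14 to C11 and F9 to C18. Of the four atoms beside the axis of case B, C18 bears a fluorine, C16 bears a hydrogen, C10 belongs to a fused ring and C11 bears a carbonyl oxygen. Which atoms pair up here? In the flat form of case B C10 lines up with C16, and C11 with C18. The twist of one ring against the other of case B reads 11° at the top of the barrier, against about 85° in the starting form and about 80° in the final form. At the top of the barrier the dihedral angle C10-N15-C13-C18 of case B comes to 174°. At the top of the barrier, where C10 of case B meets C16, N17···H16 is down to 2.17 Å. On the edge where C11 of case B faces C18, the closest contact at the top of the barrier is O14···F9 at 2.41 Å. In the starting form N15-C13 of case B is 1.43 Å, at the top of the barrier 1.44 Å, in the final form 1.43 Å. The angle N15-C13-C16 of case B is 122° in the starting form, 119° at the top of the barrier and 121° in the final form.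

The potential was fitted to ωB97M-V/def2-TZVPD. Now turn from geometry to energy. Barriers start from the starting minimum, in gas-phase electronic energy. Crossing the top takes a barrier of 12.9 kcal/mol for case A and a 25.8 kcal/mol barrier for case B. One starting conformer of each molecule was followed. Where does each step end? The end minus the start of case A is 0.0 kcal/mol, too little to call one the lower, and the end of case B lies at 0.1 kcal/mol against the start, which counts as level. One transition state was computed per molecule, and others may exist. Now set the two side by side. The barrier of case B is 12.9 kcal/mol higher than that of case A. Recall the five-membered ring at N1, the six-membered ring at N15, and the different groups on the outer rings. These are different molecules, so a gap in barrier need not come from the axis alone.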